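On seeing the structures, the forecaster thought of one ring reaching across to an alkyne. As drawn, the step runs `COC(=O)[c:10]1[n:11][n:6][cH:5][n:8][n:7]1.C[Si](C)(C)[C:4]#[CH:2]>>COC(=O)[C@:10]12[N:11]=[N:6][C@H:5]([N:8]=[N:7]1)[C:4]([Si](C)(C)C)=[CH:2]2`. As drawn, from left to right, this step is a Diels-Alder reaction of an azine with an alkyne. Partner A is `COC(=O)[c:10]1[n:11][n:6][cH:5][n:8][n:7]1`, which bears C5, N6, N7, N8, C10 and N11, and partner B is `[CH:2]#[C:4][Si](C)(C)C`, which bears C2 and C4.

What changes in the drawing? The ring of partner A has six atoms, four of them nitrogen. The ester group sits on C10 and a hydrogen on C5. The trimethylsilyl group sits on C4 and a hydrogen on C2. Two bonds form, C10-C2 and C5-C4. N7-N8, N11-N6 and C2-C4 are drawn as double bonds in the product, where two nitrogen-nitrogen bridges span C10 and C5.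

How long should the two new bonds be at the transition state? The forecaster reasoned, mistakenly, that the ester group on C10 would make C10 the more electrophilic end of the ring; such a π acceptor instead makes the far carbon, C5, the more electrophilic one. The forecaster expected C2, the terminal carbon, to make the closer approach. The forecaster reasoned that the silyl group would push C4 away from close contact. The forecaster concluded that C10-C2 would be clearly shorter than C5-C4.

How high should the barrier be? The forecaster judged that an alkyne would be a sluggish partner for this ring, since it would have to bend at both ends. The forecaster expected the ester and silyl groups to help through their orbitals. The forecaster reasoned that the free energy would carry a further cost for the freedom lost in forming a single adduct.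

What should the transition state look like? The forecaster pictured the ring still nearly planar and the alkyne only partly bent. The forecaster concluded that the transition state would sit centrally on the path.

What does the calculation reach? The saddle point carries a single imaginary frequency of 413i cm-1, and the path has a single stage. C10-C2 makes up 57% of the stretching of the two forming bonds in the imaginary mode, and C5-C4 makes up 43% of the stretching of the two forming bonds in the imaginary mode.

Now the two distances. The optimised structure has C10-C2 measuring 2.14 Å at the transition state. The forecast of 2.15 Å for C10-C2 was 0.01 Å too long, which counts as a hit. The second new bond shows C5-C4 measuring 2.22 Å. The forecast of 2.45 Å for C5-C4 was 0.23 Å too long.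

The next question needs a definition: by bond order is meant the Wiberg bond order in the IAO basis, by charge the IAO charge, at B3LYP-D3(BJ)/def2-SVP. How far has the structure come on its way to the product? In the product the new bonds reach C10-C2 measuring 1.48 Å at the product end of the path and C5-C4 measuring 1.50 Å. The saddle point has a C10-C2 bond order of 0.33 at the transition state and a C5-C4 bond order of 0.31. The ring and the alkyne show an N7-N8 bond order of 1.59, a C10-N7 bond order of 1.24 and a C2-C4 bond order of 2.50. C10-C2 stands at 32% of its change in bond order, and C5-C4 stands at 30% of its change in bond order. On average the two forming bonds stand at 31% of their change in bond order. The blind forecast that the transition state would be central does not hold: this is an early transition state.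

What remains is the energy of the step. For these numbers, the level is ωB97M-V/def2-TZVP//B3LYP-D3(BJ)/def2-SVP in the gas phase, the energies are given in free energy (low modes after Grimme, 1 atm) and a barrier is counted from the separated molecules, unless something else is named. The step as a whole comes out with a reaction energy that comes to -22.1 kcal/mol between the separate, relaxed molecules of the two sides, in free energy (low modes after Grimme, 1 atm) at ωB97M-V/def2-TZVP//B3LYP-D3(BJ)/def2-SVP in the gas phase.

What does the saddle point cost? The electronic distortion energy of partner A at B3LYP-D3(BJ)/def2-SVP in the gas phase, 21.9 kcal/mol, is larger than that of partner B, 7.4 kcal/mol. Against that stands an electronic interaction energy of -21.9 kcal/mol between the two distorted partners at the transition state at B3LYP-D3(BJ)/def2-SVP in the gas phase. The step then faces a 7.3 kcal/mol barrier above the separated molecules, in electronic energy at B3LYP-D3(BJ)/def2-SVP in the gas phase. The calculation places beside it a 26.4 kcal/mol barrier above the separated molecules, in free energy (low modes after Grimme, 1 atm) at ωB97M-V/def2-TZVP//B3LYP-D3(BJ)/def2-SVP in the gas phase. The blind forecast of 26.0 kcal/mol for the barrier in free energy (low modes after Grimme, 1 atm) above the separated molecules at ωB97M-V/def2-TZVP//B3LYP-D3(BJ)/def2-SVP in the gas phase was 0.4 kcal/mol too low, which counts as a hit.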